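`Clc1ccccc1-[c:11]1[n:6][n:3][cH:1][n:9][n:5]1.CO[C:10]#[CH:4]>>CO[C:10]1=[CH:4][C@H:1]2[N:3]=[N:6][C@:11]1(c1ccccc1Cl)[N:5]=[N:9]2`

`Br[c:11]1[n:6][n:3][cH:1][n:9][n:5]1.CO[C:10]#[CH:4]>>CO[C:10]1=[CH:4][C@@H:1]2[N:3]=[N:6][C@@:11]1(Br)[N:5]=[N:9]2`

Each of the two reactions drawn here, read from left to right, is a Diels-Alder reaction of an azine with an alkyne.

Single change between the two: the group on C11, a 2-chlorophenyl group in the 2-chlorophenyl member and a bromine atom in the bromo member. In the 2-chlorophenyl member that group is a benzene ring joined to C11 through one ring carbon, with chlorine on the neighbouring ring carbon.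

The azine in each is a tetrazine, a six-membered ring of four nitrogens and two carbons. Going round the ring: C11, N6, N3, C1, N9, N5, then back to C11. C1 and C11 stand opposite each other, and C1 carries a hydrogen in both members. The partner is methoxyacetylene in both: C10 carries the methoxy group, C4 a hydrogen.

Bonds, the same for both members: two new bonds form, C11-C10 and C1-C4, and the drawing has no bond that breaks. C11-N5, C11-N6, N9-C1 and N3-C1 drop to single bonds. N5-N9 and N6-N3 rise to double bonds. C10-C4, triple in the alkyne, is drawn double in the product.

The changed group sits directly on C11, an atom that gains a bond. Each product is a bicycle with C1 and C11 as bridgeheads, linked by three two-atom bridges: N6-N3, N5-N9 and C10-C4. C11 keeps its group, C1 its hydrogen, and C10 its methoxy group.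

For either member a barrier is the height above the separated molecules; the geometries come from B3LYP-D3(BJ)/def2-SVP for both levels; no lower barrier is named where the two lie within 1.0 kcal/mol; the barriers are given in electronic energy, in the gas phase.

At M06-2X/def2-TZVP one finds a barrier of 14.3 kcal/mol for the 2-chlorophenyl member and of 16.0 kcal/mol for the bromo member: the 2-chlorophenyl member has the lower barrier, by 1.7 kcal/mol.

For the 2-chlorophenyl member the barrier at ωB97M-V/def2-TZVP is 14.1 kcal/mol, for the bromo member it is 16.0 kcal/mol; between the two lies a gap of 1.9 kcal/mol, the 2-chlorophenyl member being the lower.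

Between M06-2X/def2-TZVP and ωB97M-V/def2-TZVP the two barriers move by -0.2 kcal/mol (the 2-chlorophenyl member) and 0.0 kcal/mol (the bromo member); taken as the bromo member's barrier less the 2-chlorophenyl member's, the gap is +1.7 kcal/mol at M06-2X/def2-TZVP and +1.9 kcal/mol at ωB97M-V/def2-TZVP, a move of 0.2 kcal/mol.

For the 150 pairs counted in this class, which 119 reactions make up, the median size of a barrier's move is 0.3 kcal/mol, that of a gap's move 0.4 kcal/mol; 0.7 kcal/mol or less is the move of eight gaps in ten; of the 62 pairs whose gap is called at M06-2X/def2-TZVP, the order at ωB97M-V/def2-TZVP is the same in 49, the reverse in none and too close to call in 13; this pair is one of those counted.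

As for a further pair of this class, the gap at ωB97M-V/def2-TZVP is estimated as the gap at M06-2X/def2-TZVP, plus or minus 0.7 kcal/mol in eight cases of ten; a single barrier moves no further here than a gap: 0.3 kcal/mol in the median against 0.4 kcal/mol; how true either level is lies outside these numbers.

This pair's own move of the gap, 0.2 kcal/mol, lies within the 0.7 kcal/mol that covers eight cases of ten; the pair's order holds: the 2-chlorophenyl member has the lower barrier at M06-2X/def2-TZVP and at ωB97M-V/def2-TZVP.

How often such an estimate holds was counted on some computed cases of the class; for further cases it may hold less often.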